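What can be read off the structures before any energy is named? In `CCC/[C:6](=[CH:4]/[CH:2]=[CH2:1])[CH:7]=[CH2:8]` a chain of six labelled carbons runs C1, C2, C4, C6, C7, C8. It carries three double bonds as drawn: C1-C2, C4-C6 and C7-C8. C1 and C8 are both terminal methylene ends. C6, in the middle of the chain, bears a propyl group as well as the vinyl arm C7-C8. C2, C4 and C7 each carry one hydrogen.

The product `CCC[C:6]1=[CH:7][CH2:8][CH2:1][CH:2]=[CH:4]1` is a six-membered ring. One new bond is needed for it: C1-C8 forms. The rest is a reshuffling of the drawn double bonds. C1-C2 drops to a single bond, as do C4-C6 and C7-C8. C2-C4 rises to a double bond, and so does C6-C7. The propyl group stays on C6 and is itself untouched.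

A sceptic now has to ask what a barrier for this ring closure means. At which level were the saddle point and the minima located, and from which structure is the climb counted? Here is the convention: the level is B3LYP-D3(BJ)/def2-SVP in the gas phase and the energies are given in electronic energy, unless something else is named; a barrier is counted from the reactant at its lowest located minimum.

How high is the climb at the geometry's own level, and what do the other levels give as single points on those same optimised structures? For this ring closure, with the saddle point and the minima on both sides kept as optimised at B3LYP-D3(BJ)/def2-SVP, the barrier in electronic energy above the reactant at its lowest located minimum in the gas phase comes to 28.0 kcal/mol at B3LYP-D3(BJ)/def2-SVP, 28.0 kcal/mol at B3LYP-D3(BJ)/6-31G(d) and 29.6 kcal/mol at M06-2X/6-31G(d).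

What about the energy of the ring against the open triene? At the geometry's own level the calculation finds a reaction energy of -18.0 kcal/mol in electronic energy between the separate, relaxed molecules of the two sides at B3LYP-D3(BJ)/def2-SVP in the gas phase. The second level yields a reaction energy of -18.0 kcal/mol in electronic energy between the separate, relaxed molecules of the two sides at B3LYP-D3(BJ)/6-31G(d)//B3LYP-D3(BJ)/def2-SVP in the gas phase. The third level returns a reaction energy of -21.7 kcal/mol in electronic energy between the separate, relaxed molecules of the two sides at M06-2X/6-31G(d)//B3LYP-D3(BJ)/def2-SVP in the gas phase.

Which way, and by how much, does each of the other levels differ in the barrier from the geometry's own? With the basis set exchanged, going from B3LYP-D3(BJ)/def2-SVP to B3LYP-D3(BJ)/6-31G(d)//B3LYP-D3(BJ)/def2-SVP, in electronic energy in the gas phase, moves the barrier, counted from the reactant at its lowest located minimum, by 0.1 kcal/mol, which counts as about the same. For the remaining level, going from B3LYP-D3(BJ)/def2-SVP to M06-2X/6-31G(d)//B3LYP-D3(BJ)/def2-SVP, in electronic energy in the gas phase, raises the barrier, counted from the reactant at its lowest located minimum, by 1.6 kcal/mol.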